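`FC(F)(F)[C:7](=[O:2])[CH-:4][N+:8]#[C:1]c1ccccc1`

Study notes: one saddle point, several barriers. The trifluoromethyl group sits on C7, and C7 also carries the carbonyl oxygen O2. C4 stands next to C7, bears one hydrogen and the formal negative charge, and links on to N8, which has the formal positive charge. N8 is triply bonded to C1, and C1 bears the phenyl group. The step as drawn: `FC(F)(F)[C:7](=[O:2])[CH-:4][N+:8]#[C:1]c1ccccc1>>FC(F)(F)[c:7]1[o:2][c:1](-c2ccccc2)[n:8][cH:4]1`. As drawn, from left to right, this step is a ring closure of a C-acyl nitrile ylide to an oxazole. C1-O2 forms in the step. C7-O2 drops to a single bond, C1-N8 drops from a triple to a double bond, and C4-C7 gains double-bond character. The drawn product holds a five-membered ring.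

Two things are open for me here. How high is the saddle point between these two ends? And when I write down "the barrier", which kind of energy do I mean, and counted from where?

First the convention: unless something else is named, an energy here is an electronic energy at ωB97M-V/def2-TZVP on geometries from B3LYP-D3(BJ)/def2-SVP in the gas phase and a barrier is counted from the reactant at its lowest located minimum. On that footing the saddle point comes with a barrier of 0.9 kcal/mol at ωB97M-V/def2-TZVP//B3LYP-D3(BJ)/def2-SVP in the gas phase, in electronic energy, above the reactant at its lowest located minimum.

Now the kinds of energy, one at a time, starting from this bare electronic value. Zero-point energy comes first, with a barrier of 0.8 kcal/mol at ωB97M-V/def2-TZVP//B3LYP-D3(BJ)/def2-SVP in the gas phase, in electronic energy with zero-point energy, above the reactant at its lowest located minimum. Where does enthalpy put the saddle point? Enthalpy comes with a barrier of 0.2 kcal/mol at ωB97M-V/def2-TZVP//B3LYP-D3(BJ)/def2-SVP in the gas phase, in enthalpy, above the reactant at its lowest located minimum. And free energy? The harmonic treatment places it at a barrier of 1.9 kcal/mol at ωB97M-V/def2-TZVP//B3LYP-D3(BJ)/def2-SVP in the gas phase, in free energy (harmonic, 1 atm), above the reactant at its lowest located minimum. At B3LYP-D3(BJ)/def2-SVP in the gas phase, free energy (harmonic, 1 atm) in place of electronic energy moves the barrier, counted from the reactant at its lowest located minimum, by 1.0 kcal/mol: the two values count as about the same. Low modes are the next thing to handle, and the treatment after Grimme gives a barrier of 1.5 kcal/mol at ωB97M-V/def2-TZVP//B3LYP-D3(BJ)/def2-SVP in the gas phase, in free energy (low modes after Grimme, 1 atm), above the reactant at its lowest located minimum. At B3LYP-D3(BJ)/def2-SVP in the gas phase, free energy (low modes after Grimme, 1 atm) in place of electronic energy moves the barrier, counted from the reactant at its lowest located minimum, by 0.6 kcal/mol: the two values count as about the same.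

The standard state of a free energy for a dissolved species is the reference concentration or pressure to which that free energy is referred. What do the two treatments give on the other standard state? The harmonic one has a barrier of 1.9 kcal/mol at ωB97M-V/def2-TZVP//B3LYP-D3(BJ)/def2-SVP in the gas phase, in free energy (harmonic, 1 M), above the reactant at its lowest located minimum. The one after Grimme has a barrier of 1.5 kcal/mol at ωB97M-V/def2-TZVP//B3LYP-D3(BJ)/def2-SVP in the gas phase, in free energy (low modes after Grimme, 1 M), above the reactant at its lowest located minimum.

One question on the barrier is left: from where is it counted? The reactant here is one molecule, so no pair of separated partners and no complex enters the count. The calculation also has a barrier of 0.9 kcal/mol at ωB97M-V/def2-TZVP//B3LYP-D3(BJ)/def2-SVP in the gas phase, in electronic energy, above the minimum at the reactant end of the path.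

Where does the step lead? The step has a -46.8 kcal/mol reaction energy at ωB97M-V/def2-TZVP//B3LYP-D3(BJ)/def2-SVP in the gas phase, in electronic energy, between the minima at the two ends of the path. The calculation has a -38.7 kcal/mol reaction energy at B3LYP-D3(BJ)/def2-SVP in the gas phase, in electronic energy, between the minima at the two ends of the path.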